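The bonds to be made in `C=CC[N+:7](=[CH2:9])[O-:1].O=C1OC[CH:3]=[CH:4]1>>C=CC[N:7]1[CH2:9][C@@H:4]2C(=O)OC[C@@H:3]2[O:1]1` are C9-C4 and O1-C3, and no bond has to be broken outright. As drawn, from left to right, this step is a 1,3-dipolar cycloaddition of a nitrone to an alkene. The nitrone `C=CC[N+:7](=[CH2:9])[O-:1]` carries its three reacting atoms in a row: C9, a methylene end, is doubly bonded to N7, and N7 is singly bonded to O1. N7 bears the formal positive charge and O1 the formal negative charge. The third substituent on N7 is an allyl group, whose carbon-carbon double bond stands apart from the reacting atoms and is still present in the product. The alkene `O=C1OC[CH:3]=[CH:4]1` is a cyclic ester with a five-membered ring made up of the carbonyl carbon, C4, C3, a methylene group and the ring oxygen. C3 and C4 are the two ring carbons joined by the double bond, and each bears one hydrogen. C4 is bonded to the carbonyl carbon; C3 is bonded to the methylene group that carries the ring oxygen. The methylene end C9 of the nitrone thus meets the carbon next to the carbonyl group, and O1 meets the carbon next to the ring methylene. C9-N7 and C4-C3 each drop to a single bond. N7-O1 is drawn as a single bond on both sides. At the saddle point the reacting atoms form a ring of five atoms, and the transition state is endo. The product `C=CC[N:7]1[CH2:9][C@@H:4]2C(=O)OC[C@@H:3]2[O:1]1` has a new five-membered ring of O1, N7, C9, C4 and C3, fused to the ester ring along C4-C3; its formal charges are gone, and C3 and C4 are now stereocentres, each with one hydrogen. Both barriers are electronic energies in the gas phase, counted from the complex of the two partners, on geometries from B3LYP-D3(BJ)/def2-SVP. The two molecules first bind to a complex that lies 13.0 kcal/mol below them at B3LYP-D3(BJ)/def2-SVP; from the separated molecules the saddle point stands at 1.4 kcal/mol: the barriers here count from the complex, where the climb starts. The depth of the complex is no sharp number here: in a double-zeta basis close partners borrow each other's basis functions, and that lowers both the complex and the transition state by a few kcal/mol against the separated molecules. From B3LYP-D3(BJ)/def2-SVP to B3LYP-D3(BJ)/def2-TZVP this step's barrier goes from 14.4 kcal/mol to 17.0 kcal/mol: by +2.6 kcal/mol. Over 386 steps of the class, computed alike, that change has a median of +2.5 kcal/mol; its middle eight tenths run from +1.7 kcal/mol to +3.1 kcal/mol: this step lies inside that span. For a next step of this class computed alike: add the class's median to the barrier at B3LYP-D3(BJ)/def2-SVP and allow for 0.8 kcal/mol: in eight of ten or more of these steps the sum lay that near the barrier at B3LYP-D3(BJ)/def2-TZVP. For this step the sum is 16.9 kcal/mol and the barrier at B3LYP-D3(BJ)/def2-TZVP 17.0 kcal/mol: 0.1 kcal/mol apart, within the allowance; with nothing added the two barriers lie 2.6 kcal/mol apart; this step is one of the 386 steps counted.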